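Student: How high is the barrier of this cycloaddition, and what exactly does that number stand for?

Tutor: Look at the drawn structures before any number. The ylide `C/[N+:2]([CH2-:9])=[CH:7]/C#N` has a positively charged N2 that carries a methyl group. On one side of N2 sits C7, which bears a cyano group; on the other side sits C9, a bare methylene end with the formal negative charge. The alkene `CC(C)(C)[CH:3]=[CH2:4]` has a tert-butyl group on C3, while C4 is an unsubstituted methylene end. In the product `CC(C)(C)[C@H:3]1[C@@H:7](C#N)[N:2](C)[CH2:9][CH2:4]1` the bond C7-C3 forms and the bond C9-C4 forms, and C3-C4 and N2-C7 each drop to a single bond. The product ring has five members. The cyano group and the tert-butyl group end up on neighbouring ring carbons. The transition state has the exo shape.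

A forecaster who saw only these structures reasoned as follows. The forecaster thought that the cyano group would spread out the negative charge of the ylide and make it less eager to react. It reasoned that the alkene has nothing on it to help the addition, and that the tert-butyl group would add a cost as the carbons approach. For the reaction energy, the forecaster argued that the two new carbon-carbon bonds should outweigh what is given up, and it thought that the cyano group's hold on the ylide would take away some of the gain.

Now a convention is needed: unless something else is named, an energy here is an electronic energy at ωB97M-V/def2-TZVP on geometries from B3LYP-D3(BJ)/def2-SVP in the gas phase, and a barrier is counted from the separated molecules. For the climb to the saddle point, the blind forecast of 15.0 kcal/mol for the barrier in electronic energy above the separated molecules at ωB97M-V/def2-TZVP//B3LYP-D3(BJ)/def2-SVP in the gas phase was 9.1 kcal/mol too high. The blind forecast of -42.0 kcal/mol for the reaction energy in electronic energy between the separate, relaxed molecules of the two sides at ωB97M-V/def2-TZVP//B3LYP-D3(BJ)/def2-SVP in the gas phase was 20.5 kcal/mol too high.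

That barrier belongs to one level of theory among several. With the geometries left alone, keeping the structures of the saddle point and of the minima on both sides as B3LYP-D3(BJ)/def2-SVP gave them, the barrier in electronic energy above the separated molecules in the gas phase is 1.9 kcal/mol at B3LYP-D3(BJ)/def2-SVP, 6.2 kcal/mol at M06-2X/def2-TZVP, 1.0 kcal/mol at PBE0-D3(BJ)/def2-SVP, 3.8 kcal/mol at PBE0-D3(BJ)/def2-TZVP and 5.9 kcal/mol at ωB97M-V/def2-TZVP. Each of the other levels can be set against the geometry's own. Going through them one at a time, in electronic energy in the gas phase, the change from B3LYP-D3(BJ)/def2-SVP to PBE0-D3(BJ)/def2-SVP//B3LYP-D3(BJ)/def2-SVP moves the barrier, counted from the separated molecules, by 0.9 kcal/mol, which counts as about the same. With the same functional and another basis set, in electronic energy in the gas phase, the change from B3LYP-D3(BJ)/def2-SVP to PBE0-D3(BJ)/def2-TZVP//B3LYP-D3(BJ)/def2-SVP raises the barrier, counted from the separated molecules, by 1.9 kcal/mol. Finally, in electronic energy in the gas phase, the change from B3LYP-D3(BJ)/def2-SVP to M06-2X/def2-TZVP//B3LYP-D3(BJ)/def2-SVP raises the barrier, counted from the separated molecules, by 4.3 kcal/mol.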